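`C/[C:5](=[N:4]\C1CC1)[N-:2][N+:7]#[C:9]c1cccc(F)c1`

A methyl group on C5, a cyclopropyl group on N4 and a meta-fluorophenyl group on C9 are the substituents beside the reacting atoms in `C/[C:5](=[N:4]\C1CC1)[N-:2][N+:7]#[C:9]c1cccc(F)c1>>C[c:5]1[n:4](C2CC2)[c:9](-c2cccc(F)c2)[n:7][n:2]1`. The step drawn here, read from left to right, is a ring closure of an N-imidoyl nitrile imine to a 4H-1,2,4-triazole.

The reactant is an open chain of five atoms, running C9, N7, N2, C5, N4. C9 is the carbon of a triple bond to N7, and its one other bond goes to the aryl ring, where the fluorine stands meta to that bond. N7 bears the formal positive charge and is singly bonded to N2, its neighbour in the chain, which bears the formal negative charge. N2 is singly bonded to C5. C5 carries the methyl group and a double bond to N4, and N4 carries the cyclopropyl group. The two ends of the chain, C9 and N4, are the atoms that must bond to each other. The one bond that forms is C9-N4, joining the carbon that bears the aryl ring to the nitrogen that bears the cyclopropyl group. In the same step C5-N4 drops to a single bond, N2-C5 rises to a double bond and C9-N7 drops to a double bond. The product is a neutral five-membered ring with no formal charges, and N4 now stands in that ring with bonds to both C5 and C9 beside its cyclopropyl group.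

Both barriers are electronic energies in the gas phase, counted from the reactant at its lowest located minimum, on geometries from B3LYP-D3(BJ)/def2-SVP. This step's barrier is 7.5 kcal/mol at B3LYP/def2-SVP and 4.9 kcal/mol at B3LYP-D3(BJ)/def2-SVP: it moves by -2.6 kcal/mol. In its class the 65 steps computed alike have a median move of -1.5 kcal/mol; eight of ten are found in the span from -1.7 kcal/mol to -1.1 kcal/mol: this step lies under the lower end of that span. On a next step computed alike the B3LYP/def2-SVP barrier and the class's median together estimate the barrier that B3LYP-D3(BJ)/def2-SVP would give, allowance 0.4 kcal/mol: it held in eight of ten or more of these steps. Taken as it is, this step's barrier at B3LYP/def2-SVP misses the one at B3LYP-D3(BJ)/def2-SVP by 2.6 kcal/mol; the sum with the median is 6.0 kcal/mol, 1.1 kcal/mol the distance left: outside the allowance. The 65 steps counted do not include this step.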